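Hydrogen member: `C[C:3]1(C)[CH:6]=[CH:4][CH:1]=[CH:7][S:9]1>>C[C:3](C)=[CH:6]/[CH:4]=[CH:1]\[CH:7]=[S:9]`

Ethyl member: `CC[C:6]1=[CH:4][CH:1]=[CH:7][S:9][C:3]1(C)C>>CC[C:6](/[CH:4]=[CH:1]\[CH:7]=[S:9])=[C:3](C)C`

Taken from left to right as drawn, the one reaction is a six-electron ring opening of a 2H-thiopyran, in which the bond from sulfur to the saturated ring carbon breaks, to an open-chain thiocarbonyl compound with a cis middle double bond and so is the other.

One change separates the two structures: the hydrogen member carries a hydrogen atom on C6, and the ethyl member carries an ethyl group on that carbon. The left-hand side of each reaction is a six-membered ring holding one sulfur atom and one carbon with two methyl groups. Going round that ring by labels: S9, C3, C6, C4, C1, C7, and back to S9. The right-hand side of each reaction is an open chain with its ends at C3 and S9. The bonds change in the same way in both members. S9-C3 breaks, and the right-hand side has no bond between these two atoms. C3-C6 rises to a double bond. C4-C1 rises to a double bond. S9-C7 rises to a double bond. C6-C4 drops to a single bond. C1-C7 drops to a single bond. The ethyl group stands on C6 on both sides of its reaction. This places it directly on an atom whose bonds change, and next to C3, the carbon that parts from S9.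

In the solvent model no structure is relaxed again: reactants and products stand as optimised in the gas phase; reaction energies are ranked with their signs, the more negative being the lower, and not ranked at 1.0 kcal/mol or less apart; only the medium changes; the reaction energies stay electronic and at B3LYP-D3(BJ)/def2-SVP; either member's reaction energy is a difference between the reactant and the product, each at its lowest located minimum: right-hand side less left-hand side.

The reaction energies in the gas phase are 10.9 kcal/mol (the hydrogen member) and 16.9 kcal/mol (the ethyl member); the hydrogen member's reaction energy is the lower of the two, by 6.0 kcal/mol.

Taken in a conductor-like polarizable continuum model of acetonitrile, the reaction energy is 8.2 kcal/mol in the hydrogen member's case and 15.6 kcal/mol in the ethyl member's; the two differ by 7.4 kcal/mol, with the hydrogen member the lower.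

Run the ethyl member's reaction forwards and the hydrogen member's backwards, on paper: the energy of that exchange is the ethyl member's reaction energy less the hydrogen member's.

The shifts from the gas phase to the conductor-like model of acetonitrile are -2.7 kcal/mol (the hydrogen member) and -1.3 kcal/mol (the ethyl member); the difference reads +6.0 kcal/mol in the gas phase and +7.4 kcal/mol in the conductor-like model of acetonitrile and so changes by 1.4 kcal/mol.

Within the class (222 counted pairs from 205 reactions), the median sizes are 1.5 kcal/mol for the shift of a reaction energy and 0.6 kcal/mol for the change of a difference; in eight pairs out of ten the change stays at 1.3 kcal/mol or less; a lower member is named in the gas phase in 181 pairs; in the conductor-like model of acetonitrile that member stays lower in 173, gives way in none, and the call is too close in 8; that count includes this pair.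

On a further pair from this class, no correction is applied: the difference in the gas phase is taken over in the conductor-like model of acetonitrile, and eight times out of ten that misses by 1.3 kcal/mol or less; of the 181 ranked pairs the ranking survives in 173; one reaction energy alone shifts by 1.5 kcal/mol in the median, at least double the 0.6 kcal/mol of a difference; whether the continuum model is right in itself, these counts do not say.

This pair's own difference changes by 1.4 kcal/mol between the two settings, outside the rule's 1.3 kcal/mol; the hydrogen member stays the lower member, in the gas phase and in the conductor-like model of acetonitrile.

How often such an estimate holds was counted on some computed cases of the class; for further cases it may hold less often.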